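`C[C:9](N)=[CH2:4].C=[C:7](C)[C:1](C)=O`

Bonds to make, break or change in order, by label: C1-C9, C7-C4, C1-C7 and C9-C4, all read off `C[C:9](N)=[CH2:4].C=[C:7](C)[C:1](C)=O>>C=[C:7](C)[CH2:4][C@@:9](C)(N)[C:1](C)=O`. In this step, as in every member of its class, two carbon-carbon bonds form, a carbon-carbon bond breaks and a carbon-carbon double bond becomes a single bond; the members are steps that start from two molecules, all from a public data set and recomputed here. The class takes in which changing bonds share an atom and leaves out all else in a structure; in size the members go up to 10 non-hydrogen atoms.

Notes on the drawing. One molecule is a three-carbon alkene with an amino group on its inner carbon: C9 carries the nitrogen and a methyl group and is double-bonded to C4, a terminal methylene carbon with two hydrogens. The other molecule is a ketone with an alkene carbon directly on its carbonyl carbon. C1 is that carbonyl carbon, bearing the oxygen, a methyl group and C7. C7 carries a methyl group of its own and a double bond to an unlabelled terminal methylene carbon. All three structures carry no formal charge.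

Now the changes, bond by bond. C1-C7, the single bond between the carbonyl carbon and the alkene carbon of the ketone, breaks. C1-C9 forms between the carbonyl carbon and the carbon bearing the amino group. C7-C4 forms between the alkene carbon of the ketone and the methylene end of the other molecule. C9-C4 drops to a single bond. At the saddle point the reacting atoms C1, C9, C4 and C7 form a ring of four atoms, each of the four bonds linking two neighbours in it.

New in the product are C1-C9 and C7-C4. C9 now bears the amino group, the methyl group, C4 and C1, four different groups, and is drawn as a stereocentre with one configuration. C4 is a methylene link between C9 and C7.

In this class two molecules meet at the saddle point; its barriers here are measured from the separated molecules, at B3LYP-D3(BJ)/def2-SVP, on that level's own geometries and harmonic frequencies, each gas ideal at 1 atm, 298.15 K. Three terms lead from the electronic barrier to the free energy of activation: zero-point energy, thermal enthalpy, and minus the temperature times the entropy, each as a change. In free energy the barrier of this step reads 83.7 kcal/mol, in electronic energy 68.7 kcal/mol: they differ by the correction, +15.0 kcal/mol. Two molecules become one unit at the saddle point, so free motion turns into vibration: the entropy term alone comes to +15.2 kcal/mol. 186 steps of the class are counted: their median correction is +13.8 kcal/mol, and four of five run from +12.2 kcal/mol to +15.2 kcal/mol; this step's correction lies inside that range. With 13.8 kcal/mol added, the electronic barrier met the barrier in free energy within 1.6 kcal/mol in at least four of five counted steps; the same serves for a further step of the class. For this step the sum is 82.5 kcal/mol, the computed barrier 83.7 kcal/mol: a gap of 1.2 kcal/mol, inside the margin.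

How often such an estimate holds was counted on some computed cases of the class; for further cases it may hold less often.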